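The forecaster in this case had the structures, the bonds that change, the level, the medium and the question asked; it had no number from the calculation. The reaction as drawn is `C[N:9]([CH2:8][CH:6]=[CH2:7])[C:3](c1ccccc1Cl)=[CH2:2]>>C/[N:9]=[C:3](\c1ccccc1Cl)[CH2:2][CH2:7][CH:6]=[CH2:8]`. The step drawn here, read from left to right, is a Claisen-type [3,3]-sigmatropic rearrangement of an allyl vinyl or allyl aryl ether, sulfide or amine.

In the reactant, N9 carries a methyl group, the allyl unit through C8, and C3. C3 bears the ortho-chlorophenyl ring and is joined to the terminal methylene C2 by a double bond. C6 stands between C8 and the terminal C7 of the allyl double bond. As drawn, C2-C7 forms and N9-C8 breaks. C3-N9 rises to a double bond and C8-C6 rises to a double bond, while C2-C3 drops to a single bond and C6-C7 drops to a single bond.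

The forecaster expected the step to be clearly exothermic, since a carbon-nitrogen double bond should be worth more than the carbon-carbon double bond it replaces. It reasoned that a carbon-nitrogen bond should be less willing to lengthen than the bond in an oxygen case, and that the barrier should stand above that of such a case. It judged that the exothermicity and the donation from the enamine should bring its estimate slightly down. The forecaster expected the breaking N9-C8 bond to be moderately stretched at the saddle point. It expected the forming C2-C7 bond to be still long. The forecaster reasoned that a downhill step should not have a late saddle point. It concluded that the transition state would be central and that bond making and bond breaking would stand at comparable stages.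

Turning to the calculation, the setting, unless another is named: electronic energy, ωB97M-V/def2-TZVP//B3LYP-D3(BJ)/def2-SVP, the gas phase, with a barrier measured from the reactant at its lowest located minimum. The step runs over a barrier that comes to 40.5 kcal/mol above the reactant at its lowest located minimum, in electronic energy at ωB97M-V/def2-TZVP//B3LYP-D3(BJ)/def2-SVP in the gas phase. The blind forecast of 29.0 kcal/mol for the barrier in electronic energy above the reactant at its lowest located minimum at ωB97M-V/def2-TZVP//B3LYP-D3(BJ)/def2-SVP in the gas phase was 11.5 kcal/mol too low.

The geometry comes next. At the saddle point the reacting atoms form a ring of six atoms in a chair. The path ends with C2-C7 at 1.54 Å at the product end of the path, and its optimised saddle structure has C2-C7 at 2.16 Å at the transition state. The forecast of 2.22 Å for C2-C7 was 0.06 Å too long, which counts as a hit.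

The bond that breaks is the other length in question. The path starts from N9-C8 at 1.46 Å at the reactant end of the path, and the same saddle structure has N9-C8 at 1.92 Å at the transition state. The forecast of 2.02 Å for N9-C8 was 0.10 Å too long, which counts as a hit.

The remaining question concerns the look of the transition state. By bond order is meant the Wiberg bond order in the IAO basis, by charge the IAO charge, at B3LYP-D3(BJ)/def2-SVP. Along the path the bonds change in one stage. The computed structure has a C2-C7 bond order of 0.41 at the transition state and an N9-C8 bond order of 0.52. Around C3 there stand a C3-N9 bond order of 1.39 and a C2-C3 bond order of 1.43. Around C6 there stand a C8-C6 bond order of 1.37 and a C6-C7 bond order of 1.49. C2-C7 stands at 42% of its change in bond order, and N9-C8 stands at 47% of its change in bond order. The two forming and breaking bonds have made 45% of their change in bond order on average. The blind forecast that the transition state would be central holds: the saddle point is central.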